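`COC(=O)C[C:6]#[N+:5][S-:8].C1CC1[CH:1]=[CH2:3]>>COC(=O)C[C:6]1=[N:5][S:8][CH2:3][C@@H:1]1C1CC1`

`COC(=O)C[C:6]#[N+:5][S-:8].CS[CH:1]=[CH2:3]>>COC(=O)C[C:6]1=[N:5][S:8][CH2:3][C@@H:1]1SC`

The pair shown is made of two reactions of a single class: each time, from left to right as drawn, a 1,3-dipolar cycloaddition of a nitrile sulfide to an alkene.

Both reactions share one partner on the left-hand side: the nitrile sulfide in which C6 is triply bonded to N5, N5 bears a positive formal charge, S8 bears a negative one, and a methylene links C6 to a methyl ester group. The second molecule on the left-hand side of each reaction is an alkene with C1 doubly bonded to C3, and C3 is a methylene end. The right-hand side of each reaction is a single molecule holding a five-membered ring. That ring runs from C6 through N5, S8, C3 and C1 back to C6. Two bonds form in both members: C6-C1 and S8-C3. C1-C3 drops to a single bond, and C6-N5, triple on the left-hand side, is drawn double on the right-hand side. The formal charges on N5 and S8 are gone. One group is changed. The cyclopropyl member carries a cyclopropyl ring on C1, joined through one of its ring carbons, and the methylthio member carries a methylthio group on C1, joined through its sulfur atom. On the left-hand side this group stands on an alkene carbon; on the right-hand side it stands on the ring carbon C1, which bears the new bond to C6. Its position is thus on an atom whose bonds change.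

Right-hand side less left-hand side, taken between the separate, relaxed molecules of the two sides: that is either member's reaction energy; neither the level nor the medium changes: each number is a reaction energy at B3LYP-D3(BJ)/def2-SVP in the gas phase; which member has the lower, that is the more negative, reaction energy is said only for differences above 1.0 kcal/mol; reactants and products keep the structures optimised at B3LYP-D3(BJ)/def2-SVP, where their harmonic frequencies are computed as well; in the free energies the temperature is 298.15 K and each molecule is an ideal gas at 1 atm; a product that is one molecule has less free motion than the two reactants had, and only the free energy counts that loss of entropy.

In electronic energy, -47.7 kcal/mol is computed as the reaction energy of the cyclopropyl member, -48.6 kcal/mol as that of the methylthio member, 0.9 kcal/mol from each other: no lower member is named.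

In free energy the cyclopropyl member shows a reaction energy of -29.3 kcal/mol, the methylthio member one of -30.8 kcal/mol: a difference of 1.5 kcal/mol, and the methylthio member lies lower.

Run the methylthio member's reaction forwards and the cyclopropyl member's backwards, on paper: the energy of that exchange is the methylthio member's reaction energy less the cyclopropyl member's.

Between electronic energy and free energy the shifts in reaction energy are +18.4 kcal/mol for the cyclopropyl member, +17.8 kcal/mol for the methylthio member; that takes the difference from -0.9 kcal/mol to -1.5 kcal/mol: a change of 0.6 kcal/mol.

From 621 reactions of this class 1,131 pairs were formed and counted: by size, reaction energies shift by 17.4 kcal/mol in the median and differences change by 0.7 kcal/mol; eight in ten differences change by no more than 1.4 kcal/mol; a lower member is named in electronic energy in 879 pairs; in free energy that member stays lower in 802, gives way in none, and the call is too close in 77; the pairs counted for the class include this pair.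

For a pair of the class that was not counted, the difference in electronic energy is kept as the estimate in free energy, with 1.4 kcal/mol either way covering eight cases out of ten; the ranking is kept in 802 of 879 ranked pairs; single reaction energies are shifted at least twice as much, 17.4 kcal/mol against 0.7 kcal/mol in the median; the 1.4 kcal/mol reflects how the differences scatter, not how accurate the harmonic treatment is.

Carried over unchanged, this pair's difference would be off by 0.6 kcal/mol, within the 1.4 kcal/mol allowed; no ranking can be given in electronic energy; in free energy the methylthio member is the lower.

How often such an estimate holds was counted on some computed cases of the class; for further cases it may hold less often.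

On the same geometries the more reliable ωB97M-V/def2-TZVP gives electronic reaction energies of -54.8 kcal/mol for the cyclopropyl member and -54.7 kcal/mol for the methylthio member. In free energy, by the same corrections as above, they become -36.4 kcal/mol for the cyclopropyl member and -36.9 kcal/mol for the methylthio member, so there the two reaction energies are too close to rank.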